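For the step `CN(C)C(=O)c1cccc(-[n:7]2[n:6][n:5][c:9](C)[n:2]2)c1>>CN(C)C(=O)c1cccc([N-:7][N+:2]#[C:9]C)c1.[N:5]#[N:6]`, which bonds change, in what sequence, and how high is the barrier?

The reactant `C[c:9]1[n:5][n:6][n:7](-c2cccc(C(=O)N(C)C)c2)[n:2]1` is a five-membered ring of four nitrogens and one carbon. C9 carries the methyl group and stands between N5 and N2. N7 carries the phenyl ring, whose dimethylamide group sits meta to N7, and N7 stands between N6 and N2. N5, N6 and N2 carry no substituent. Two bonds break, C9-N5 and N7-N6, and no bond is drawn as forming. N5 and N6 leave as `[N:5]#[N:6]`, and the rest of the molecule remains as `C[C:9]#[N+:2][N-:7]c1cccc(C(=O)N(C)C)c1`, drawn with the negative charge on N7 and the positive charge on N2. As drawn, N5-N6 and C9-N2 are triple bonds on the product side.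

The step drawn here, read from left to right, is a loss of dinitrogen from a 2,5-disubstituted tetrazole to a nitrile imine.

The forecaster expected a high barrier, since the ring would be lost and a charge-separated dipole would be created with dinitrogen as the only gain. The forecaster mistook C9-N5 for the weaker of the two bonds, which in such a tetrazole is N7-N6, and so thought C9-N5 should lengthen ahead of N7-N6. It reasoned that stretching N7-N6 ahead of C9-N5 would place charge on an already electron-rich nitrogen. The forecaster expected a transition state central on the path, since the ring would have to be largely disrupted before dinitrogen could separate. It expected a single stage with no hidden intermediate.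

The level is B3LYP-D3(BJ)/def2-SVP in the gas phase and the energies are given in electronic energy, unless something else is named; a barrier is counted from the minimum at the reactant end of the path. By bond order is meant the Wiberg bond order in the IAO basis.

The bonds to read on the way up are C9-N5 and N7-N6: at 24% of the stretch of the path in which the bonds change the electronic energy at B3LYP-D3(BJ)/def2-SVP in the gas phase is 26.5 kcal/mol above the minimum at the reactant end of the path, with C9-N5 at 1.40 Å (bond order 1.14), N7-N6 at 1.80 Å (0.74).

Where does the transition state lie? The transition state comes at 60% of the stretch of the path in which the bonds change. As to its position, the blind forecast that the transition state would be central does not hold: judged by how far the bond changes have come, the transition state is late.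

At the transition state the calculation gives a barrier in electronic energy above the minimum at the reactant end of the path at B3LYP-D3(BJ)/def2-SVP in the gas phase that comes to 38.5 kcal/mol. Next to it stands a barrier in electronic energy above the minimum at the reactant end of the path at ωB97M-V/def2-TZVP//B3LYP-D3(BJ)/def2-SVP in the gas phase that comes to 46.0 kcal/mol. The blind forecast of 41.0 kcal/mol for the barrier in electronic energy above the minimum at the reactant end of the path at B3LYP-D3(BJ)/def2-SVP in the gas phase came out 2.5 kcal/mol too high.

Do C9-N5 and N7-N6 change together or one after the other? N7-N6 reaches half of its change at 32% of the stretch of the path in which the bonds change; C9-N5 reaches half of its change at 55% of that stretch. For the sequence of the two bonds, the blind forecast that C9-N5 would change before N7-N6 along the path does not hold: along the path C9-N5 lags behind N7-N6.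

Beyond the transition state, C9-N5 and N7-N6 are again the bonds to read: at 74% of the stretch of the path in which the bonds change the electronic energy at B3LYP-D3(BJ)/def2-SVP in the gas phase is 34.8 kcal/mol above the minimum at the reactant end of the path, with C9-N5 at 2.04 Å (bond order 0.26), N7-N6 at 2.29 Å (0.18).

The point at 74% of that stretch is not the path's end: its energy stands 18.4 kcal/mol above the minimum at the product end of the path. The whole step comes with a reaction energy in electronic energy between the minima at the two ends of the path at B3LYP-D3(BJ)/def2-SVP in the gas phase that comes to 16.4 kcal/mol.

And the shape of the path? The blind forecast that the path would run in one stage holds: the path has a single stage.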